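`O=[C:8]=[C:7](F)F.FC[C:9]#[CH:5]`

The bonds to be made are C7-C9 and C8-C5, as drawn in `O=[C:8]=[C:7](F)F.FC[C:9]#[CH:5]>>O=[C:8]1[C:7](F)(F)[C:9](CF)=[CH:5]1`. On the left stand two molecules. In `O=[C:8]=[C:7](F)F`, C8 carries the oxygen and is double-bonded to C7, and C7 carries both fluorine atoms. In `[CH:5]#[C:9]CF`, C5 and C9 are joined by a triple bond; C5 is the terminal carbon with its hydrogen, and C9 carries the fluoromethyl group. On the right the two molecules have become one. C7 is joined to C9 and C8 to C5, and C7-C8 drops to a single bond. C5-C9, a triple bond on the left, is drawn as a double bond on the right. The oxygen stays on C8 and both fluorine atoms stay on C7. The product holds a ring of four carbon atoms. The step drawn here, read from left to right, is a [2+2] cycloaddition of a ketene with an alkyne to a cyclobutenone.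

To follow the path, its numbers need a common setting. The setting, unless another is named: electronic energy, B3LYP-D3(BJ)/def2-SVP, the gas phase, with a barrier measured from the complex of the two partners, and by bond order is meant the Wiberg bond order in the IAO basis. The atom pairs to watch are C7 with C9 and C8 with C5. 1% into the stretch of the path in which the bonds change, the electronic energy at B3LYP-D3(BJ)/def2-SVP in the gas phase stands at 6.6 kcal/mol above the complex of the two partners; C7-C9 is 2.95 Å long (bond order 0.02), C8-C5 is 2.41 Å long (0.10).

Where does the transition state lie on the way through the bond changes? 19% of the stretch of the path in which the bonds change lies before the transition state. How high does it stand? The climb to it comes out as a barrier of 10.7 kcal/mol in electronic energy above the complex of the two partners at B3LYP-D3(BJ)/def2-SVP in the gas phase. Beside it stands a barrier of 13.8 kcal/mol in electronic energy above the complex of the two partners at ωB97M-V/def2-TZVP//B3LYP-D3(BJ)/def2-SVP in the gas phase.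

How far have C7-C9 and C8-C5 come by the transition state, on the measure of bond order? The two forming bonds have made 23% of their change in bond order at the transition state, on average: by that measure (under 40% early, over 60% late) it is early; where it lies on the way, in per cent of the stretch, is another measure.

Which of the two new bonds is further along at that point? C8-C5 is further along than C7-C9 at the transition state.

And over the whole path, do the two bonds change together or one after the other? Along the path C8-C5 changes before C7-C9. Each bond can be placed on the way by its own mark. C8-C5 has made half of its change by 23% of the stretch of the path in which the bonds change, and C7-C9 has made half of its change by 62% of that stretch. As for the profile as a whole, the path runs in two stages through a single transition state, with no minimum between them.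

C7-C9 and C8-C5 are the two ring bonds that the drawing adds, and they are the ones to read once more. 100% into the stretch of the path in which the bonds change, the electronic energy at B3LYP-D3(BJ)/def2-SVP in the gas phase stands at 37.7 kcal/mol below the complex of the two partners; C7-C9 is 1.67 Å long (bond order 0.88), C8-C5 is 1.49 Å long (1.00). From the point at 100% of that stretch the energy has 29.2 kcal/mol yet to fall to the minimum at the product end of the path. The step has a reaction energy that comes to -66.9 kcal/mol in electronic energy between the minima at the two ends of the path at B3LYP-D3(BJ)/def2-SVP in the gas phase.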